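`CS[C:6]([O:1][CH2:7][CH:4]=[C:2](C)C)=[S:3]`

S3-C2 has to be made and O1-C7 has to be broken in `CS[C:6]([O:1][CH2:7][CH:4]=[C:2](C)C)=[S:3]>>CS[C:6](=[O:1])[S:3][C:2](C)(C)[CH:4]=[CH2:7]`. The step drawn here, read from left to right, is a concerted [3,3] rearrangement of an O-allylic thiono compound to the S-allylic thiolo compound. In the starting molecule, C6 carries a double bond to S3, a single bond to O1 and a methylthio group. O1 is bonded to the methylene carbon C7, and C7 to C4, which bears one hydrogen. C4 is double-bonded to C2, and C2 bears two methyl groups and no hydrogen. The chain S3, C6, O1, C7, C4, C2 has S3 at one end and C2 at the other. In the calculation these six reacting atoms form a ring at the saddle point, with a boat shape. C6-O1 rises to a double bond and S3-C6 drops to a single bond. C7-C4 rises to a double bond and C4-C2 drops to a single bond. In the product, C6 is a carbonyl carbon bearing two sulfur atoms, and C2 now bears S3, its two methyl groups and a vinyl group made of C4 and C7. On geometries from B3LYP-D3(BJ)/def2-SVP throughout: electronic energies in the gas phase, with barriers from the reactant at its lowest located minimum. -1.6 kcal/mol: by so much this step's barrier moves from B3LYP-D3(BJ)/def2-SVP, 24.4 kcal/mol, to B3LYP-D3(BJ)/def2-TZVP, 22.8 kcal/mol. For that change the class's median is -1.4 kcal/mol over 201 steps computed alike; eight of ten lie between -2.1 kcal/mol and -0.8 kcal/mol; this step lies inside that span. With the median of the class added, the barrier at B3LYP-D3(BJ)/def2-SVP met the one at B3LYP-D3(BJ)/def2-TZVP within 0.7 kcal/mol in eight of ten or more of the counted steps; the same sum and allowance serve for a next step computed alike. This step's own barriers, 24.4 kcal/mol at B3LYP-D3(BJ)/def2-SVP and 22.8 kcal/mol at B3LYP-D3(BJ)/def2-TZVP, differ by 1.6 kcal/mol; adding the median gives 23.0 kcal/mol and leaves 0.2 kcal/mol: within the allowance. The 201 steps counted include this step.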